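Let us begin with what the forecaster could see: the structures, the bonds that change, the level, the medium and what was asked. It could see no number from the calculation. So we put the same thing on the board: `N/C(=N\[H])NCC/[CH:6]=[C:2](/[CH2:4])C(O)=O.O=S(c1ccccc1)([CH:5]=[CH2:1])=O>>O=C(O)/[C:2](=[CH:6]\CCN/C(=N/[H])N)[CH2:4][CH2:1][CH:5]S(c1ccccc1)(=O)=O`

In kind, the step is an addition of a carbon radical to an alkene with an acceptor group.

We read the drawing together. The substrate has its radical centre on the methylene C4, which is joined to C2. C2 bears the carboxylic acid and a double bond to C6. In the phenyl vinyl sulfone, C1 is the unsubstituted end of the alkene and C5 carries the sulfonyl group. One bond forms, C4-C1, and C1-C5 drops to a single bond. In the product the radical centre sits on C5.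

The forecaster pictured an allyl-type radical spread over C4, C2 and C6. It reasoned that attack at C1 would sacrifice this delocalisation, and that the radical on C5 would be stabilised less than the allyl radical was. The step should therefore be only moderately exothermic. The forecaster reasoned that a stabilised radical and a small energy release would mean a fairly late transition state. The forming C4-C1 bond should then be somewhat shorter than those of reactive alkyl radicals.

For the barrier the forecaster reasoned from the cost of an allyl radical adding to an activated alkene. It expected the partners to be held together in the gas phase by weak contacts from the guanidine and acid groups to the sulfonyl oxygens, and by contacts with the phenyl ring. Some of that binding should be lost at the transition state, and that loss should raise the apparent barrier.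

Now we turn to the calculation. Energies and coordinates were obtained with OrbMol v2, a neural network potential. In what comes now, counting starts at the complex of both partners, with gas-phase electronic energy.

For this step we write up a 13.1 kcal/mol barrier. The blind forecast of 13.0 kcal/mol for the barrier came out 0.1 kcal/mol too low. We close the energy side of the board with a -13.5 kcal/mol reaction energy from one end of the path to the other. One conformer and arrangement of the partners was followed, and a lower one is not ruled out.

Three neighbouring bonds come next, and we list them picture by picture. We write down C1-C5 measuring 1.32 Å at the reactant end, C2-C4 measuring 1.38 Å at the path's start and C6-C2 measuring 1.39 Å at the reactant end. Then come C1-C5 measuring 1.48 Å at the product end of the path, C2-C4 measuring 1.51 Å at the path's end and C6-C2 measuring 1.34 Å at the end of the path. Between those two columns we place C1-C5 measuring 1.36 Å in the transition state, C2-C4 measuring 1.44 Å in the transition structure and C6-C2 measuring 1.35 Å in the transition state.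

The new bond gets its own line on the board, with C4-C1 measuring 1.54 Å at the end of the path. Its other entry is C4-C1 measuring 2.14 Å at the saddle. The forecast of 2.27 Å for C4-C1 was 0.13 Å too long. The potential was fitted to ωB97M-V in def2-TZVPD.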